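The groups on the reacting atoms can be read from the reaction as drawn, `C1CC(c2c(o[nH]c2=O)/[NH+:8]=[C:7](\C)c2ccc(cc2)F)CCC1.[c:4]1([cH:6]cc[nH:5]1)C.O=P(Oc1ccccc1)(Oc1ccccc1)[O-]>>[nH]1c(=O)c(c([NH:8][C@@:7](C)([C@H:6]2[C:4](C)=[NH+:5]C=C2)c2ccc(F)cc2)o1)C1CCCCC1.c1ccc(cc1)OP(=O)([O-])Oc1ccccc1`. In the substrate, C7 carries a methyl group and a fluorophenyl ring and is doubly bonded to N8, which bears a hydrogen and a heterocycle with a cyclohexyl group on it. In the pyrrole, C6 carries a hydrogen and stands next to C4, the ring carbon that holds the methyl group and is bonded to N5; N5 carries H5 in reactant and product alike. The diphenyl phosphate is drawn unchanged on both sides. In kind, the step is an addition of an indole or pyrrole to an iminium ion, with a phosphate beside both. One bond forms, C7-C6. C7-N8 drops to a single bond, C6-C4 turns into a single bond, and C4-N5 becomes double. The formal positive charge stands on N8 in the substrate and on N5 in the product.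

How close are C7 and C6 in the transition structure? In the calculation the two carbons stand with C7-C6 measuring 2.01 Å at the transition state, beside C7-C6 measuring 1.58 Å at the product end. What of the bonding at the transition state? For this question, the bond orders are Wiberg values, by GFN2-xTB. Around C7 the calculation shows a C7-C6 bond order of 0.45 at the transition state, beside a C7-N8 bond order of 1.22. In the ring of the pyrrole, the computed structure has a C6-C4 bond order of 1.20, a C4-N5 bond order of 1.44 and an N5-H5 bond order of 0.82.

How large is the barrier, and where does the step end? Both geometries and energies come from OrbMol v2, which is a neural network potential. For the energies, barriers count from the path's first minimum, in gas-phase electronic energy, if nothing else is said; in that minimum the molecules form one complex. The calculation finds a barrier of 17.7 kcal/mol. For the step as a whole there is a reaction energy that comes to 7.7 kcal/mol from the first minimum to the last, with the products still together as an ion pair. The path was followed from one initial conformer. The potential stands in for ωB97M-V/def2-TZVPD. A shift fitted to DFT on like steps raised the energy of the saddle point by four tenths of a kcal/mol.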